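The forecaster could see structures and no number of the calculation. It knew the drawn reaction, the bonds that change, the level and the medium. The drawing was this: `COC(=O)[N-:5][N+:3](C)=[CH2:6].C=CC[CH:9]=[CH2:4]>>C=CC[C@@H:9]1[CH2:6][N:3](C)[N:5](C(=O)OC)[CH2:4]1`. As drawn, from left to right, this step is a 1,3-dipolar cycloaddition of an azomethine imine to an alkene. Partner A is `[CH2:6]=[N+:3](C)[N-:5]C(=O)OC`, which bears N3, N5 and C6, and partner B is `C=CC[CH:9]=[CH2:4]`, which bears C4 and C9.

What can be read off the drawing? N3 carries a methyl group, a formal positive charge and a double bond to the methylene carbon C6. Its neighbour N5 carries the ester group and a formal negative charge. In partner B, C9 bears the allyl chain and C4 is the terminal methylene carbon joined to it by a double bond. C6-C9 and N5-C4 are the new bonds, and C6-N3 and C9-C4 each drop to a single bond. The product holds a five-membered ring, and the other double bond of partner B stays in the allyl chain.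

What can no drawing supply? It leaves open the height of the barrier, the two distances at the saddle point and the position of that saddle point along the path. On these the forecaster had to reason. The forecaster reasoned that the methylene carbon C6 on the positively charged N3 should be the electrophilic end of the dipole. The forecaster reasoned that N5 should be the nucleophilic end, with its negative charge spread into the ester group. It argued that the ester group should make N5 less eager to bond and so lengthen the N5-C4 distance. The C6-C9 distance was thought to be the shorter of the two. The forecaster judged the barrier from an alkene with no activating group and a dipole stabilised by its ester. It expected a central transition state.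

Each of these needs checking, and the path itself comes before any distance on it. Does anything stand between the two ends? Along the path the bonds change in one stage.

What, then, has to be known about the new carbon-carbon bond? Its length at the saddle point is the test. The optimised structure has C6-C9 measuring 2.17 Å at the transition state. The forecast of 2.20 Å for C6-C9 turned out 0.03 Å too long, which counts as a hit. For scale, the path carries on to C6-C9 measuring 1.54 Å at the product end of the path.

The new nitrogen-carbon bond faces the same test. Here the optimised structure has N5-C4 measuring 2.32 Å at the transition state. The forecast of 2.35 Å for N5-C4 turned out 0.03 Å too long, which counts as a hit. The path goes on to N5-C4 measuring 1.47 Å at the product end of the path.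

Distances are one measure, and bond orders are another. How far have the bonds come at the saddle point? For this question, the charges are IAO charges and the bond orders are of Wiberg's kind, in the IAO basis, at B3LYP-D3(BJ)/def2-SVP. The saddle point has C6-C9 with a bond order of 0.39 at the transition state and N5-C4 with a bond order of 0.28. The two bonds drawn double in the reactants stand there as C6-N3 with a bond order of 1.36 and C9-C4 with a bond order of 1.55. C6-C9 has made 39% of its change in bond order, and N5-C4 has made 28% of its change in bond order. On average the two forming bonds stand at 33% of their change in bond order. The blind forecast that the transition state would be central does not hold: the saddle point is early.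

Has charge passed between the molecules at that point? The calculation finds a net charge of 0.00 e on partner A at the transition state and a net charge of 0.00 e on partner B at the transition state.

Which orbitals could meet? Partner A has the HOMO of partner A at -6.2 eV at B3LYP-D3(BJ)/def2-SVP and the LUMO of partner A at -1.4 eV at B3LYP-D3(BJ)/def2-SVP. Partner B has the HOMO of partner B at -7.0 eV at B3LYP-D3(BJ)/def2-SVP and the LUMO of partner B at -0.2 eV at B3LYP-D3(BJ)/def2-SVP. Of the two pairings, the gap from the HOMO of partner A to the LUMO of partner B at B3LYP-D3(BJ)/def2-SVP, 6.0 eV, is larger than the gap from the HOMO of partner B to the LUMO of partner A at B3LYP-D3(BJ)/def2-SVP, 5.6 eV.

That leaves the energies, and a sceptic asks what they are counted from. The answer comes in one convention: unless something else is named, an energy here is an electronic energy at M06-2X/def2-TZVP on geometries from B3LYP-D3(BJ)/def2-SVP in the gas phase and a barrier is counted from the complex of the two partners. The path computed for this step runs through the exo saddle point. How do the two ends of the path compare? The calculation puts the step at a reaction energy of -40.7 kcal/mol at M06-2X/def2-TZVP//B3LYP-D3(BJ)/def2-SVP in the gas phase, in electronic energy, between the minima at the two ends of the path.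

How high is the climb, and how much hangs on the method? Keeping the structures of the saddle point and of the minima on both sides as B3LYP-D3(BJ)/def2-SVP gave them, the barrier in electronic energy above the complex of the two partners in the gas phase is 11.3 kcal/mol at B3LYP-D3(BJ)/def2-SVP, 13.3 kcal/mol at B3LYP-D3(BJ)/def2-TZVP, 12.0 kcal/mol at M06-2X/6-31G(d), 10.8 kcal/mol at PBE0-D3(BJ)/def2-TZVP and 14.5 kcal/mol at M06-2X/def2-TZVP. The blind forecast of 20.0 kcal/mol for the barrier in electronic energy above the complex of the two partners at M06-2X/def2-TZVP//B3LYP-D3(BJ)/def2-SVP in the gas phase turned out 5.5 kcal/mol too high.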